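How much does the barrier for this ring closure change when I go to another level of theory?

Start with the bonds that have to be made and broken in `N#C[C:4]#[N+:9][CH-:2][C:7](C1CC1)=[O:5]>>N#C[c:4]1[n:9][cH:2][c:7](C2CC2)[o:5]1`. C4-O5 forms, and no bond breaks outright as drawn. The rest is a change of bond orders along the chain: C4-N9 drops from a triple to a double bond, C7-O5 drops to a single bond, and C2-C7 rises to a double bond. In the reactant N9 carries the positive formal charge and C2 the negative one. In the product both charges are gone, and C4, N9, C2, C7 and O5 make up a five-membered ring. The cyano group stays on C4 and the cyclopropyl group stays on C7.

As drawn, from left to right, this step is a ring closure of a C-acyl nitrile ylide to an oxazole.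

All of that can be read off the drawing. A barrier needs structures, and here the saddle point and the minima on both sides were optimised at B3LYP-D3(BJ)/def2-SVP. Every other level below is a single point on those structures. Two questions stand open. How high is the barrier at the level of the optimisation? And what do the other levels give for this one saddle point?

Here the level is B3LYP-D3(BJ)/def2-SVP in the gas phase, energies are told in electronic energy and a barrier is measured from the reactant at its lowest located minimum, save where something else is named. The ring closure has a 2.5 kcal/mol barrier at B3LYP-D3(BJ)/def2-SVP in the gas phase, in electronic energy, above the reactant at its lowest located minimum.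

Swapping the basis set on those structures, the calculation gives a 3.1 kcal/mol barrier at B3LYP-D3(BJ)/6-31G(d)//B3LYP-D3(BJ)/def2-SVP in the gas phase, in electronic energy, above the reactant at its lowest located minimum. Turning to the other functional name, the single point carries a 2.5 kcal/mol barrier at PBE0-D3(BJ)/def2-SVP//B3LYP-D3(BJ)/def2-SVP in the gas phase, in electronic energy, above the reactant at its lowest located minimum. The remaining level assigns the step a 3.2 kcal/mol barrier at PBE0-D3(BJ)/def2-TZVP//B3LYP-D3(BJ)/def2-SVP in the gas phase, in electronic energy, above the reactant at its lowest located minimum.

Now the product end of the path, in the same sequence of levels. The step comes with a reaction energy of -37.5 kcal/mol at B3LYP-D3(BJ)/def2-SVP in the gas phase, in electronic energy, between the reactant and the product, each at its lowest located minimum. Next stands a reaction energy of -38.3 kcal/mol at B3LYP-D3(BJ)/6-31G(d)//B3LYP-D3(BJ)/def2-SVP in the gas phase, in electronic energy, between the reactant and the product, each at its lowest located minimum. The third entry is a reaction energy of -43.7 kcal/mol at PBE0-D3(BJ)/def2-SVP//B3LYP-D3(BJ)/def2-SVP in the gas phase, in electronic energy, between the reactant and the product, each at its lowest located minimum. The series closes with a reaction energy of -43.1 kcal/mol at PBE0-D3(BJ)/def2-TZVP//B3LYP-D3(BJ)/def2-SVP in the gas phase, in electronic energy, between the reactant and the product, each at its lowest located minimum.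

That leaves your question itself: how far does each single point stand from the level of the optimisation? Take the barriers one at a time. With B3LYP-D3(BJ)/def2-SVP as the reference, B3LYP-D3(BJ)/6-31G(d)//B3LYP-D3(BJ)/def2-SVP moves the barrier, counted from the reactant at its lowest located minimum, by no more than 0.6 kcal/mol, in electronic energy in the gas phase: the two values count as about the same. Then, from B3LYP-D3(BJ)/def2-SVP to PBE0-D3(BJ)/def2-SVP//B3LYP-D3(BJ)/def2-SVP the barrier, counted from the reactant at its lowest located minimum, moves by 0.0 kcal/mol: the two values count as about the same; both barriers are in electronic energy in the gas phase. Finally, with B3LYP-D3(BJ)/def2-SVP as the reference, PBE0-D3(BJ)/def2-TZVP//B3LYP-D3(BJ)/def2-SVP moves the barrier, counted from the reactant at its lowest located minimum, by no more than 0.7 kcal/mol, in electronic energy in the gas phase: the two values count as about the same.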